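`CN=[C:9]=[N:6]c1ccccc1OC.C[C:7](=[O:2])[OH:5]`

N6-H5, C9-O2 and O5-H5 are the bonds to be made and broken in this drawing: `CN=[C:9]=[N:6]c1ccccc1OC.C[C:7](=[O:2])[OH:5]>>C/N=[C:9](/[NH:6]c1ccccc1OC)[O:2][C:7](C)=[O:5]`. The step drawn here, read from left to right, is an addition of a carboxylic acid to a carbodiimide over a ring of six, giving the O-acylisourea. The carbodiimide has a central carbon, C9, with a double bond to each of two nitrogens. One of these nitrogens carries a methyl group. The other, N6, carries a phenyl ring, and a methoxy group stands on the ring carbon next to the one bonded to N6. As drawn, N6 has no hydrogen, and C9 is bonded to nothing but the two nitrogens. The partner is acetic acid. Its carbon C7 bears a methyl group, the doubly bonded oxygen O2 and the hydroxyl oxygen O5, and O5 holds the hydrogen H5. Two bonds form and one breaks. O5-H5 breaks, and N6-H5 forms, with H5 now on the nitrogen that carries the aryl ring. C9-O2 forms between the central carbon of the carbodiimide and the doubly bonded oxygen of the acid, the oxygen that did not hold the hydrogen. The drawing also shows changes of bond order. N6-C9 drops to a single bond. O2-C7 drops to a single bond. C7-O5 rises to a double bond. In the product, O2 links C9 to C7, and O5 is the carbonyl oxygen of the acetyl group. C9 now bears O2, N6 and the doubly bonded nitrogen with its methyl group, while N6 bears the former H5, C9 and the aryl ring. In this class two molecules meet at the saddle point; its barriers here are measured from the separated molecules, at B3LYP-D3(BJ)/def2-SVP, on that level's own geometries and harmonic frequencies, each gas ideal at 1 atm, 298.15 K. Three terms lead from the electronic barrier to the free energy of activation: zero-point energy, thermal enthalpy, and minus the temperature times the entropy, each as a change. This step's correction, +10.6 kcal/mol, is the barrier in free energy, 15.7 kcal/mol, less the electronic barrier, 5.1 kcal/mol. +12.0 kcal/mol is the entropy term by itself: where two molecules moved and turned freely, one unit does so at the saddle point, and the rest has become vibration. The median of the corrections over 53 counted steps of this class is +10.4 kcal/mol; between +9.5 kcal/mol and +11.4 kcal/mol lie four of five; the step told here lies inside that range. A margin of 1.0 kcal/mol around the electronic barrier plus 10.4 kcal/mol took in at least four in five of these steps: keep it for a further step. Tried on this step: 5.1 kcal/mol and 10.4 kcal/mol add up to 15.5 kcal/mol; the calculation gives 15.7 kcal/mol: 0.2 kcal/mol off, inside the margin.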